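I start where the forecaster started. The forecaster thought of an uncharged rearrangement with no catalyst and no proton on the move. The forecaster reasoned that the molecule would have to pay for a carbon-oxygen single bond and for the carbonyl double bond in one go. In return it expected only a three-membered ring and one new single bond. The product should therefore lie above the reactant by a wide margin, the forecaster argued. From that the forecaster inferred a late transition state. It expected the ring-closing bond to be short by then, close to a full single bond. The breaking bond was expected to be stretched but still within bridging distance. Three bond changes at once in a small neutral molecule should cost a great deal, the forecaster concluded, and it guessed a very high barrier.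

Now I go through it myself, structure in hand. The reactant is `N[O:7][CH:5](O)[CH:4]=[O:6]`. O7 carries the amino group and sits on C5. C5 also carries the hydroxyl group. C4 is the aldehyde carbon and O6 is its oxygen. The product is `N[O:7][CH:4]1[O:6][CH:5]1O`. There O7 sits on C4, and O6 bridges C4 and C5 in a ring of three atoms. I write down what must happen. C5-O7 breaks. C4-O7 forms. C5-O6 forms. C4-O6 drops to a single bond. At the saddle point the reacting atoms C4, C5, O6 and O7 make a ring of four atoms.

Geometry comes next. I take the leaving bond. It starts with C5-O7 at 1.43 Å at the reactant end of the path. The optimised saddle point has C5-O7 at 2.27 Å at the transition state. On this distance, the forecast of 2.05 Å for C5-O7 was 0.22 Å too short. Then the ring closure. The same structure shows C5-O6 at 2.19 Å, and the finished ring has C5-O6 at 1.44 Å at the product end of the path. The blind forecast of 1.80 Å for C5-O6 at the transition state was 0.39 Å too short. The migrating contact is left. I find C4-O7 at 1.59 Å.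

How far has each bond come? A convention is needed here: the charges are IAO charges and the bond orders are of Wiberg's kind, in the IAO basis. For the leaving bond, C5-O7 stands at 83% of its change in bond order at the transition state. For the new bond to the aminooxy oxygen, C4-O7 stands at 63% of its change in bond order. For the ring closure, C5-O6 stands at 23% of its change in bond order. The average settles where the saddle point lies: the three forming and breaking bonds have made 56% of their change in bond order on average. As to its place on the path, the blind forecast that the transition state would be late does not hold: the saddle point is central.

I also ask about the sequence. Along the path C5-O7 changes before C4-O7, and along the path C5-O7 changes before C5-O6. The path has a single stage.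

Only the energy remains. One statement of terms: the level is B3LYP-D3(BJ)/def2-SVP in the gas phase and the energies are given in electronic energy, unless something else is named; a barrier is counted from the minimum at the reactant end of the path. The end points are separated by a reaction energy of 15.5 kcal/mol in electronic energy between the minima at the two ends of the path at B3LYP-D3(BJ)/def2-SVP in the gas phase. The climb to the saddle point is a barrier in electronic energy above the minimum at the reactant end of the path at B3LYP-D3(BJ)/def2-SVP in the gas phase that comes to 51.4 kcal/mol. Against that height, the blind forecast of 50.0 kcal/mol for the barrier in electronic energy above the minimum at the reactant end of the path at B3LYP-D3(BJ)/def2-SVP in the gas phase was 1.4 kcal/mol too low, which counts as a hit.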